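`Fc1ccc([C:6]#[N+:2][O-:1])cc1.C[C:7](F)=[CH2:9]>>C[C@:7]1(F)[O:1][N:2]=[C:6](c2ccc(F)cc2)[CH2:9]1`

`FC(F)(F)[C:6]#[N+:2][O-:1].C[C:7](F)=[CH2:9]>>C[C@@:7]1(F)[O:1][N:2]=[C:6](C(F)(F)F)[CH2:9]1`

Read from left to right, both reactions drawn here are of one class: each is a 1,3-dipolar cycloaddition of a nitrile oxide to an alkene.

The same alkene stands in both reactions: C7 carries a fluorine atom and a methyl group and is double-bonded to C9, a methylene end. The same three-atom unit stands in both nitrile oxides: O1, formally negative, is bound to N2, formally positive, and N2 is triple-bonded to C6. In the 4-fluorophenyl member and the trifluoromethyl member alike, two bonds form: C6-C9 joins the nitrile oxide carbon to the methylene end, and O1-C7 joins the oxygen to the fluorine-bearing carbon. No bond breaks as drawn. C9-C7 drops to a single bond, and C6-N2, triple in the nitrile oxide, is drawn double in the product. One group differs, and it sits directly on C6, an atom that gains a new bond: a phenyl ring with fluorine opposite its point of attachment in the 4-fluorophenyl member, a carbon bearing three fluorine atoms in the trifluoromethyl member. Each product is a neutral ring of five atoms, O1, N2, C6, C9 and C7, with a double bond between N2 and C6. In that ring, C9 is a methylene group, C7 bears the fluorine atom and the methyl group, and C6 bears the varied group.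

Each structure is the one optimised at B3LYP-D3(BJ)/def2-SVP, whatever the level of its energy; the barriers are given in electronic energy, in the gas phase; which barrier is the lower is said only for gaps over 1.0 kcal/mol; the zero of both barriers is the separated molecules. The 4-fluorophenyl member comes to a barrier of 9.8 kcal/mol at B3LYP-D3(BJ)/def2-SVP, the trifluoromethyl member to one of 7.1 kcal/mol; between the two lies a gap of 2.7 kcal/mol, the trifluoromethyl member being the lower. At B3LYP-D3(BJ)/def2-TZVP the calculation gives 12.8 kcal/mol for the 4-fluorophenyl member and 10.0 kcal/mol for the trifluoromethyl member: the two lie 2.8 kcal/mol apart, and the trifluoromethyl member has the lower barrier. From B3LYP-D3(BJ)/def2-SVP to B3LYP-D3(BJ)/def2-TZVP the 4-fluorophenyl member's barrier moves by +3.0 kcal/mol and the trifluoromethyl member's by +2.9 kcal/mol; the gap between the two, counted as the trifluoromethyl member's barrier less the 4-fluorophenyl member's, changes from -2.7 kcal/mol to -2.8 kcal/mol, by 0.1 kcal/mol. Over 781 counted pairs, made of 884 reactions of this class, a barrier's move has a median size of 2.8 kcal/mol, a gap's move one of 0.3 kcal/mol, and eight of ten gaps move by no more than 0.7 kcal/mol; among the 445 pairs with a called gap at B3LYP-D3(BJ)/def2-SVP the order is the same at B3LYP-D3(BJ)/def2-TZVP for 378, the other way round for none and too close to call for 67; this pair is one of those counted. For a further pair of this class, the gap at B3LYP-D3(BJ)/def2-TZVP is estimated as the gap at B3LYP-D3(BJ)/def2-SVP, plus or minus 0.7 kcal/mol in eight cases of ten; a single barrier is another matter: its median move, 2.8 kcal/mol, is at least twice the gap's, 0.3 kcal/mol; what is counted is what the change of level does to a pair's gap, not the error of either level. With 0.1 kcal/mol, the move of this pair's gap lies within the allowance of 0.7 kcal/mol; the order of the two holds, with the trifluoromethyl member the lower at B3LYP-D3(BJ)/def2-SVP as at B3LYP-D3(BJ)/def2-TZVP.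

How often such an estimate holds was counted on some computed cases of the class; for further cases it may hold less often.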